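What can be read off the drawings before any energy is known? In the methyl member the partners are `[CH-]=[N+]=CC` and `NC=O`, and the labelled reaction is `C[CH:5]=[N+:3]=[CH-:4].N[CH:2]=O>>C[CH:5]([N:3]=[CH2:4])[C:2](N)=O`. In the hydrogen member the first partner is `[CH-:4]=[N+:3]=[CH2:5]`, and the second partner is unchanged. The varied group sits on C5, an atom that receives a new bond. C5-C2 forms, C4-H2 forms, and C2-H2 breaks. The reacting atoms make a ring of five atoms at the transition state.

What would the methyl group do to the barrier? The forecaster reasoned that an alkyl group on C5 would push negative charge toward C4. It thought that C5 would then be a weaker nucleophile toward C2, and that C4 would be a poorer acceptor for H2. The forecaster argued that the methyl group would also get in the way of the approach to the amide carbon. It reasoned that the methyl group would stabilise the free ylide and thereby the starting complex. The forecaster expected the hydrogen member to have the lower barrier, with a gap that it judged would stay small.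

A convention has to be fixed before any answer: energies are given in electronic energy at ωB97M-V/def2-TZVP//B3LYP-D3(BJ)/def2-SVP in the gas phase, unless something else is named, and a barrier is counted from the complex of the two partners. On the order of the two barriers, the blind forecast that the hydrogen member would have the lower barrier does not hold: the barrier in electronic energy above the complex of the two partners at ωB97M-V/def2-TZVP//B3LYP-D3(BJ)/def2-SVP in the gas phase for the methyl member, 30.7 kcal/mol, is lower than that for the hydrogen member, 31.9 kcal/mol. As for the size of the difference, the blind forecast of 2.0 kcal/mol for the gap by which the hydrogen member would lie below the other, both barriers taken in electronic energy above the complex of the two partners at ωB97M-V/def2-TZVP//B3LYP-D3(BJ)/def2-SVP in the gas phase, came out 3.2 kcal/mol too large. Stated from one member to the other, the barrier in electronic energy above the complex of the two partners at ωB97M-V/def2-TZVP//B3LYP-D3(BJ)/def2-SVP in the gas phase of the methyl member lies 1.2 kcal/mol below that of the hydrogen member.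

What do the two saddle points look like? The group stands on C5. The bond to ask about next is C5-C2. In the optimised structures, C5-C2 at the transition state of the methyl member, 2.25 Å, is longer than that bond at the transition state of the hydrogen member, 2.21 Å. The other new bond is C4-H2: the calculation finds C4-H2 at 1.50 Å at the transition state of the methyl member, and C4-H2 at 1.53 Å at the transition state of the hydrogen member.

How far have the bonds changed? That question needs a definition: the bond orders are of Wiberg's kind, in the IAO basis, at B3LYP-D3(BJ)/def2-SVP. By that measure, the two members are about the same in the C2-H2 distance, the share of its change in bond order that C4-H2 has made, the share of its change in bond order that C5-C2 has made and the share of its change in bond order that C2-H2 has made, all at the transition state. Within one member, C4-H2 and C5-C2 are about equally far along at the transition state of the hydrogen member. On the position along the path, the transition state is early in both members.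

Where does the step end? The reaction energy in electronic energy between the minima at the two ends of the path at ωB97M-V/def2-TZVP//B3LYP-D3(BJ)/def2-SVP in the gas phase for the hydrogen member, -47.0 kcal/mol, is lower than that for the methyl member, -45.6 kcal/mol.

Does the geometry's own level give other barriers? There the computed values are a 29.1 kcal/mol barrier in electronic energy above the complex of the two partners at B3LYP-D3(BJ)/def2-SVP in the gas phase for the methyl member and a 30.4 kcal/mol barrier in electronic energy above the complex of the two partners at B3LYP-D3(BJ)/def2-SVP in the gas phase for the hydrogen member.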